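What does this step look like at its transition state, and how high is its barrier?

Start with what the forecaster could see, and what stayed hidden. It had the two structures, the bonds that change and the level of the calculation, and it had none of the calculated numbers. You stand in the same place now. Here is the reaction as drawn: `C/[N+:8]([CH2-:6])=[CH:1]\C.c1coc(C[C:5]#[CH:2])n1>>C[N:8]1[CH2:6][CH:2]=[C:5](Cc2ncco2)[C@@H:1]1C`.

As drawn, from left to right, this step is a 1,3-dipolar cycloaddition of an azomethine ylide to an alkyne.

Partner A is `[CH2-:6]/[N+:8](C)=[CH:1]/C`, which bears C1, C6 and N8, and partner B is `[CH:2]#[C:5]Cc1ncco1`, which bears C2 and C5.

Read the drawing slowly. In partner A, N8 carries a methyl group and the formal positive charge. It is joined to C6, a methylene end with the formal negative charge, and by a double bond to C1, which carries a methyl group and one hydrogen. In partner B, C2 is the terminal alkyne carbon with its hydrogen, and C5 carries a methylene group that links the triple bond to the oxazole ring. C1-C5 forms, and C6-C2 forms. The product ring has five atoms: N8, C6, C2, C5 and C1. C1-N8 drops to a single bond, and C5-C2 drops from a triple to a double bond.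

The forecaster reasoned that C6 would be the more reactive end of partner A, with no substituent on it. It thought that C1 would be the less reactive end, with its methyl group in the way. The forecaster judged that C6-C2 would join the two most reactive ends. It expected C6-C2 to be the shorter of the two new bonds at the transition state.

The forecaster argued that the methylene group would cut the oxazole ring off from the triple bond. It reasoned that partner B would then act as an ordinary alkyl alkyne, and that this would push the barrier up. The forecaster thought that the reactivity of the ylide would keep the barrier in check. It assumed that the binding in the complex of the two partners would have to be paid back on top. The forecaster expected a strongly exothermic step, and it reasoned that the transition state should therefore lie early.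

Now to the calculation. The level is ωB97M-V/def2-TZVP//B3LYP-D3(BJ)/def2-SVP in the gas phase, the energies are given in electronic energy and a barrier is counted from the complex of the two partners, unless something else is named. For the climb itself, the calculation arrives at a 2.7 kcal/mol barrier at ωB97M-V/def2-TZVP//B3LYP-D3(BJ)/def2-SVP in the gas phase, in electronic energy, above the complex of the two partners. The blind forecast of 15.0 kcal/mol for the barrier in electronic energy above the complex of the two partners at ωB97M-V/def2-TZVP//B3LYP-D3(BJ)/def2-SVP in the gas phase lies 12.3 kcal/mol over the calculated value.

Next come the costs and the gains at that point on the path. Reshaping each partner costs energy. The electronic distortion energy of partner A at B3LYP-D3(BJ)/def2-SVP in the gas phase, 3.5 kcal/mol, is smaller than that of partner B, 5.8 kcal/mol. Opposite these costs stands an electronic interaction energy of -16.4 kcal/mol between the two distorted partners at the transition state at B3LYP-D3(BJ)/def2-SVP in the gas phase. The frontier orbitals of the two partners are the next thing to look at. The gap from the HOMO of partner B to the LUMO of partner A at B3LYP-D3(BJ)/def2-SVP, 7.0 eV, is larger than the gap from the HOMO of partner A to the LUMO of partner B at B3LYP-D3(BJ)/def2-SVP, 3.6 eV. The step as a whole comes to a -82.8 kcal/mol reaction energy at ωB97M-V/def2-TZVP//B3LYP-D3(BJ)/def2-SVP in the gas phase, in electronic energy, between the minima at the two ends of the path.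

Now the geometry at the top of the path. At the methyl-bearing end of partner A, the optimised structure has C1-C5 measuring 2.61 Å at the transition state. The forecast of 2.45 Å for C1-C5 is 0.16 Å shorter than the calculated value. At the methylene end, the forming bond appears as C6-C2 measuring 2.54 Å. The forecast of 2.25 Å for C6-C2 is 0.29 Å shorter than the calculated value. For scale, the product has C1-C5 measuring 1.53 Å at the product end of the path and C6-C2 measuring 1.51 Å.

A second measure of bonding comes next: charges are IAO charges and bond orders are Wiberg bond orders in the IAO basis, at B3LYP-D3(BJ)/def2-SVP. The bond order of C1-C5 at the transition state, 0.16, and that of C6-C2, 0.19, are about the same. C1-C5 has made 14% of its change in bond order at the transition state, and C6-C2 has made 16% of its change in bond order. C6-C2 and C1-C5 are about equally far along at the transition state, with a synchronicity of 0.94 at the transition state. The two forming bonds have made 15% of their change in bond order on average at the transition state. The bonds present from the start stand at a bond order of 1.35 for C1-N8 and a bond order of 1.35 for C6-N8, and the drawn triple bond of partner B at a bond order of 2.68 for C5-C2. Along the path the bonds change in one stage. As to the place of the transition state along the path, the blind forecast that the transition state would be early holds: this is an early transition state.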